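`O=c1o[cH:7][cH:5][cH:6][cH:3]1.[CH:4]#[CH:1]>>O=C1O[C@H:7]2[CH:5]=[CH:6][C@@H:3]1[CH:4]=[CH:1]2`

`O=c1o[cH:7][cH:5][cH:6][cH:3]1.COB(OC)[C:4]#[CH:1]>>COB(OC)[C:4]1=[CH:1][C@@H:7]2OC(=O)[C@H:3]1[CH:6]=[CH:5]2`

Taken from left to right as drawn, each of the two reactions is a Diels-Alder reaction of a 2-pyrone with an alkyne.

The hydrogen member and the dimethoxyboryl member have the same pyrone on the left-hand side: a ring of a carbonyl carbon, a ring oxygen and the carbons C7, C5, C6 and C3, with C3 bonded to the carbonyl carbon and C7 to the ring oxygen. Beside it stands an alkyne with the triple bond C4-C1: ethyne in the hydrogen member, and in the dimethoxyboryl member an alkyne whose C4 carries a boron atom with two methoxy groups. Each right-hand side is one molecule, a bridged bicyclic lactone with C3 and C7 as bridgeheads, linked by three two-atom bridges: C6-C5, C4-C1, and the carbonyl carbon with the ring oxygen. Two bonds appear on the right-hand side: C3-C4 forms and C7-C1 forms. C3-C6 and C5-C7 each drop to a single bond, C6-C5 rises to a double bond, and C4-C1 drops to a double bond. No bond breaks. The one changed group stands on C4: hydrogen in the hydrogen member, dimethoxyboryl in the dimethoxyboryl member. On the left-hand side it sits on an alkyne carbon whose bonds change; on the right-hand side it sits on that same atom, C4, a ring alkene carbon bonded to C3.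

Neither kind of energy has structures of its own: structures and harmonic frequencies are those of B3LYP-D3(BJ)/def2-SVP; the four reaction energies are computed at B3LYP-D3(BJ)/def2-SVP for the gas phase; lower means further towards the negative; at 1.0 kcal/mol or less apart, two reaction energies are too close to call; a reaction energy is, for both members, the difference between the separate, relaxed molecules of the two sides, left-hand side subtracted from right-hand side; zero-point correction means adding, for each molecule, the energy that its harmonic vibrations keep at absolute zero.

In electronic energy the reaction energy of the hydrogen member is -37.4 kcal/mol and that of the dimethoxyboryl member -32.4 kcal/mol, so that the hydrogen member lies 5.0 kcal/mol lower.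

The hydrogen member's reaction energy in the zero-point-corrected energy amounts to -32.5 kcal/mol, the dimethoxyboryl member's to -28.0 kcal/mol; the hydrogen member's reaction energy is the lower of the two, by 4.5 kcal/mol.

The dimethoxyboryl member's reaction energy less the hydrogen member's equals the energy of an exchange on paper, in which the dimethoxyboryl member's reaction runs forwards and the hydrogen member's backwards.

From electronic energy to the zero-point-corrected energy, +4.9 kcal/mol is the shift of the hydrogen member's reaction energy and +4.4 kcal/mol that of the dimethoxyboryl member's; with its sign, the difference is +5.0 kcal/mol before and +4.5 kcal/mol after the change, 0.5 kcal/mol apart.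

For this class the count runs over 550 pairs, which draw on 320 reactions: the median shift of a reaction energy is 4.2 kcal/mol in size, the median change of a difference 0.2 kcal/mol; eight in ten differences change by 0.6 kcal/mol or less; a lower member can be named in electronic energy in 430 pairs: in the zero-point-corrected energy the same member is lower in 407, the other in none, and the call is too close in 23; this pair was itself counted for the class.

On a further pair from this class, the difference in electronic energy serves as the estimate in the zero-point-corrected energy, to within 0.6 kcal/mol eight times out of ten; the ranking is kept in 407 of 430 ranked pairs; single reaction energies are shifted at least twice as much, 4.2 kcal/mol against 0.2 kcal/mol in the median; the accuracy of the harmonic treatment is not what these counts test.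

For this pair the rule is off by 0.5 kcal/mol, a miss within the 0.6 kcal/mol that covers eight pairs in ten; the hydrogen member stays the lower member, in electronic energy and in the zero-point-corrected energy.

How often such an estimate holds was counted on some computed cases of the class; for further cases it may hold less often.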